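`CC[C:4]#[N+:6][O-:5].COC[C:2]#[CH:8]>>CC[c:4]1[n:6][o:5][c:2](COC)[cH:8]1`

`CC[C:4]#[N+:6][O-:5].C[C:2]#[CH:8]>>CC[c:4]1[n:6][o:5][c:2](C)[cH:8]1`

Read from left to right, both reactions drawn here are of one class: each is a 1,3-dipolar cycloaddition of a nitrile oxide to an alkyne.

The single change between the two structures sits on C2 of the alkyne: the methoxymethyl member carries a methoxymethyl group there, and the methyl member carries a methyl group. Every other atom in the two drawings is common to both. The alkyne of each member is terminal: C2 and C8 share the triple bond, and C8 bears a hydrogen. In the methoxymethyl member the alkyne is methyl propargyl ether, and in the methyl member it is propyne. The partner in both reactions is propanenitrile oxide, in which C4 carries an ethyl group and is triple-bonded to the positively charged N6, which in turn holds the negatively charged O5. Two bonds form in both reactions: C4-C8 joins the carbon of the nitrile oxide to the terminal alkyne carbon, and O5-C2 joins its oxygen to the substituted alkyne carbon. No bond breaks as drawn; C4-N6 drops to a double bond, C8-C2 drops to a double bond, and the formal charges on N6 and O5 disappear. The varied group is bonded directly to C2, an atom that gains a bond. The products are isoxazoles, five-membered rings running C4, N6, O5, C2, C8, with the ethyl group on C4, a hydrogen on C8 and the varied group on C2.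

The two barriers have the same kind of zero: the separated molecules; the energies at both levels rest on the geometries optimised at B3LYP-D3(BJ)/def2-SVP; the barriers are given in electronic energy, in the gas phase; at 1.0 kcal/mol or less a gap counts as too close to call. At B3LYP/def2-SVP the barrier is 13.9 kcal/mol for the methoxymethyl member and 15.6 kcal/mol for the methyl member; between the two lies a gap of 1.7 kcal/mol, the methoxymethyl member being the lower. The methoxymethyl member comes to a barrier of 8.7 kcal/mol at B3LYP-D3(BJ)/def2-SVP, the methyl member to one of 10.7 kcal/mol; the methoxymethyl member's is the lower by 2.0 kcal/mol. Set against B3LYP/def2-SVP, B3LYP-D3(BJ)/def2-SVP moves the methoxymethyl member's barrier by -5.2 kcal/mol and the methyl member's by -4.9 kcal/mol; with its sign, as the methyl member's barrier less the methoxymethyl member's, the gap reads +1.7 kcal/mol and then +2.0 kcal/mol: a move of 0.3 kcal/mol. Over 182 counted pairs, made of 139 reactions of this class, a gap moves by 0.5 kcal/mol in the median where a barrier moves by 6.2 kcal/mol (sizes alone), and by 1.0 kcal/mol or less in eight pairs of ten; counted over the 102 pairs whose gap is called at B3LYP/def2-SVP: the same order at B3LYP-D3(BJ)/def2-SVP in 87, the other order in none, too close to call in 15; the count takes in this pair too. Should a further pair of this class come up, what the gap is at B3LYP/def2-SVP serves as the estimate at B3LYP-D3(BJ)/def2-SVP, and eight of ten stay within 1.0 kcal/mol of that; a barrier by itself moves by 6.2 kcal/mol in the median, at least twice as far as a gap (0.5 kcal/mol); how true either level is lies outside these numbers. For this pair the gap's move is 0.3 kcal/mol: within the 1.0 kcal/mol that covers eight cases of ten; and the order stands: the lower barrier is the methoxymethyl member's at B3LYP/def2-SVP and at B3LYP-D3(BJ)/def2-SVP.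

How often such an estimate holds was counted on some computed cases of the class; for further cases it may hold less often.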